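Start with what sits on the reacting carbons in `O=[C:8]=[CH2:3].C[Si](C)(C)[C:4](C)=[C:7]=O>>C[Si](C)(C)[C@:4]1(C)[C:8](=O)[CH2:3][C:7]1=O`. As drawn, from left to right, this step is a [2+2] cycloaddition of two ketenes to a cyclobutane-1,3-dione.

The ketene on the left, `[CH2:3]=[C:8]=O`, bears nothing but hydrogen. Its end carbon, C3, is a methylene end with two hydrogens, and its neighbour C8 holds the oxygen. The second ketene, `C[C:4](=[C:7]=O)[Si](C)(C)C`, is the substituted one. Its end carbon, C4, carries a methyl group and a trimethylsilyl group, with the silicon bonded directly to C4 and no hydrogen on that carbon. Its neighbour C7 holds the oxygen. The reacting atoms are thus two oxygen-bearing carbons, C7 and C8, and two end carbons, C3 and C4: a methylene end on one ketene, and on the other a carbon bearing silicon and methyl.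

Now pair them up. The methylene end C3 goes to C7, the oxygen-bearing carbon of the substituted ketene, and C3-C7 forms. The substituted end C4 goes to C8, the oxygen-bearing carbon of the other ketene, and C8-C4 forms. These are the two new bonds, and each joins an end carbon of one ketene to the oxygen-bearing carbon of the other. In the same step, C3-C8 drops to a single bond and C4-C7 drops to a single bond.

The product, `C[C:4]1([Si](C)(C)C)[C:8](=O)[CH2:3][C:7]1=O`, is drawn as a four-membered ring of carbon atoms with two ketone groups. Walk round it: C3 to C7, C7 to C4, C4 to C8, C8 to C3. C7 and C8 each keep their oxygen, now as ketone carbons, and they stand opposite each other in the ring. C3 lies between them with its two hydrogens. C4 lies between them on the other side, and it still carries the methyl group and the trimethylsilyl group. C4 now has four bonds to atoms other than hydrogen: to C7, to C8, to the methyl carbon and to silicon. The two new bonds differ in what stands at their ends: C3-C7 starts from the methylene end, and C8-C4 ends at the carbon with the methyl and trimethylsilyl groups.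

A bond's progress is the share made of its change in Wiberg bond order from end to end of the path; the energies, electronic, in the gas phase, at B3LYP-D3(BJ)/def2-SVP, count from the complex of the two partners. 30.7 kcal/mol up to the saddle point, -20.6 kcal/mol from end to end of the path. The saddle point has C3-C7 at 1.67 Å (bond order 0.71) and C8-C4 at 2.64 Å (bond order 0.18). 47%: so far, on the mean, the two forming bonds have come at the saddle point; over 68 steps of the class, computed alike, the median is 39%, and the middle eight tenths run from 29% to 47%: this step lies at the upper edge of that span, within a point of its end. Of these steps the half with a reaction energy of -27.8 kcal/mol or under has its saddle points at a median of 33%, the other half at 43%: in this class the bonds have come less far at the saddle points of the more downhill steps; this step is of the less downhill half. Three classes computed alike, in the order of their median reaction energies, each with that median and with the median of how far the bonds have come at its saddle points: a 1,3-dipolar cycloaddition of a nitrile imine to an alkyne, 149 steps: -107.9 kcal/mol, 15%; this step's class, 68 steps: -27.8 kcal/mol, 39%; a four-electron ring opening of a 1-azetine, 284 steps: -6.2 kcal/mol, 46%. In 99 of every 100 steps of this step's class the bond that stands in C3-C7's place is further along at the saddle point than the one in C8-C4's, in 1 the other way round; in 0 the two are level or no call can be made; in this step C3-C7 is the further along. A next step of this step's class has 10 points to allow for around the class's median: eight of ten or more of its steps keep within that; less far the more downhill that next step is.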